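`COc1ccc([C:3]([N-:6][N+:8]#[C:1]C)=[O:7])cc1`

The one bond drawn as new is C1-O7 in `COc1ccc([C:3]([N-:6][N+:8]#[C:1]C)=[O:7])cc1>>COc1ccc(-[c:3]2[n:6][n:8][c:1](C)[o:7]2)cc1`, and no bond is drawn as breaking. C1-N8 drops from a triple to a double bond, C3-O7 drops to a single bond, and N6-C3 rises to a double bond. The drawn product carries a five-membered ring.

As drawn, from left to right, this step is a ring closure of an N-acyl nitrile imine to a 1,3,4-oxadiazole.

What has to be known before anyone quotes a height for this step? Which kind of energy is meant, counted from which zero, and how far does the number move when the kind changes?

Unless something else is named, an energy here is an electronic energy at ωB97M-V/def2-TZVP on geometries from B3LYP-D3(BJ)/def2-SVP in the gas phase, and a barrier is counted from the reactant at its lowest located minimum. On that footing, the step faces a 5.0 kcal/mol barrier in electronic energy above the reactant at its lowest located minimum at ωB97M-V/def2-TZVP//B3LYP-D3(BJ)/def2-SVP in the gas phase.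

Is the bare electronic number enough? The next thing to ask about is zero-point energy. With that term included, the step has a 4.5 kcal/mol barrier in electronic energy with zero-point energy above the reactant at its lowest located minimum at ωB97M-V/def2-TZVP//B3LYP-D3(BJ)/def2-SVP in the gas phase.

What does enthalpy say? The step shows a 3.9 kcal/mol barrier in enthalpy above the reactant at its lowest located minimum at ωB97M-V/def2-TZVP//B3LYP-D3(BJ)/def2-SVP in the gas phase. Put as a shift, going from electronic energy to enthalpy at B3LYP-D3(BJ)/def2-SVP in the gas phase lowers the barrier, counted from the reactant at its lowest located minimum, by 1.1 kcal/mol.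

Free energy comes next, and the calculation has a 5.6 kcal/mol barrier in free energy (harmonic, 1 atm) above the reactant at its lowest located minimum at ωB97M-V/def2-TZVP//B3LYP-D3(BJ)/def2-SVP in the gas phase. Does that count as a real move? Going from electronic energy to free energy (harmonic, 1 atm) at B3LYP-D3(BJ)/def2-SVP in the gas phase moves the barrier, counted from the reactant at its lowest located minimum, by 0.6 kcal/mol, which counts as about the same.

A sceptic then asks how the low modes are handled. The treatment after Grimme gives each vibration an entropy between that of a harmonic oscillator and that of a free rotor, nearer the rotor the softer the vibration, and it leaves zero-point energy and enthalpy harmonic. Treated this way, the step has a 5.1 kcal/mol barrier in free energy (low modes after Grimme, 1 atm) above the reactant at its lowest located minimum at ωB97M-V/def2-TZVP//B3LYP-D3(BJ)/def2-SVP in the gas phase.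

One question remains on the free energies: what happens when the standard state changes? The harmonic treatment gives a 5.6 kcal/mol barrier in free energy (harmonic, 1 M) above the reactant at its lowest located minimum at ωB97M-V/def2-TZVP//B3LYP-D3(BJ)/def2-SVP in the gas phase. The treatment after Grimme gives a 5.1 kcal/mol barrier in free energy (low modes after Grimme, 1 M) above the reactant at its lowest located minimum at ωB97M-V/def2-TZVP//B3LYP-D3(BJ)/def2-SVP in the gas phase.

Where does the step lead? The path ends with a reaction energy in electronic energy between the minima at the two ends of the path at ωB97M-V/def2-TZVP//B3LYP-D3(BJ)/def2-SVP in the gas phase that comes to -40.4 kcal/mol. The step also has a reaction energy in electronic energy between the minima at the two ends of the path at B3LYP-D3(BJ)/def2-SVP in the gas phase that comes to -32.1 kcal/mol.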